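`C/[CH:8]=[C:3](/C)[O:2][B:6](C)C.FC(F)[CH:5]=[O:9]`

Notes on this step, for later. The ring to watch has six atoms: C8, C3, O2, B6, O9 and C5. The step as drawn is `C/[CH:8]=[C:3](/C)[O:2][B:6](C)C.FC(F)[CH:5]=[O:9]>>C[C@@H:8]([C:3](C)=[O:2])[C@@H:5](C(F)F)[O:9][B:6](C)C`. As drawn, from left to right, this step is an aldol addition of a boron enolate to an aldehyde over a ring of six in which boron passes from the enolate's oxygen to the aldehyde's. Partner A is `C/[CH:8]=[C:3](/C)[O:2][B:6](C)C`, which bears O2, C3, B6 and C8, and partner B is `[O:9]=[CH:5]C(F)F`, which bears C5 and O9.

Reading the two sides against each other: two bonds form, C8-C5 and B6-O9, and one breaks, O2-B6. The drawing also shows C8-C3 dropping to a single bond, C3-O2 rising to a double bond and O9-C5 dropping to a single bond. On the left B6 is bonded to O2; on the right it is bonded to O9. As for the groups, C8 bears a methyl group and a hydrogen, C3 a methyl group, B6 two methyl groups, and C5 a difluoromethyl group and a hydrogen. The product has stereocentres at C8 and C5.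

Open questions: how long are the three bonds at the saddle point? Does B6 let go of O2 as it reaches O9? Does charge pass between the partners? Where on the path does the saddle point lie, how high is it, and where does the step end?

Start with the geometry. At the saddle point the six atoms lie as a chair. The optimised structure has C8-C5 at 2.56 Å and B6-O9 at 1.97 Å and O2-B6 at 1.44 Å at the transition state. For comparison, the new bonds finish with C8-C5 at 1.54 Å at the product end of the path and B6-O9 at 1.43 Å, and the breaking bond starts with O2-B6 at 1.38 Å at the reactant end of the path.

Lengths alone leave open how far each bond has come, so bond orders next. By bond order is meant the Wiberg bond order in the IAO basis, by charge the IAO charge, at B3LYP-D3(BJ)/def2-SVP. The bond order of B6-O9 at the transition state, 0.33, is larger than that of C8-C5, 0.15. In terms of progress, C8-C5 has made 15% of its change in bond order at the transition state. For the boron, B6-O9 has made 34% of its change in bond order, and O2-B6 has made 29% of its change in bond order. The three forming and breaking bonds have made 26% of their change in bond order on average. The calculation assigns the step a synchronicity of 0.80 at the transition state.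

Where does that place the saddle point? The transition state is early.

Now the charge question. The computed structure carries a net charge of -0.01 e on partner A at the transition state and a net charge of 0.01 e on partner B at the transition state.

On to energies. Unless something else is named, an energy here is an enthalpy at B3LYP-D3(BJ)/def2-TZVP on geometries from B3LYP-D3(BJ)/def2-SVP in the gas phase and a barrier is counted from the complex of the two partners. How high is the climb? One set of structures, the saddle point and the minima on both sides as optimised at B3LYP-D3(BJ)/def2-SVP, gives a barrier in enthalpy above the complex of the two partners in the gas phase of 11.3 kcal/mol at B3LYP-D3(BJ)/def2-SVP, 15.8 kcal/mol at B3LYP/6-31G(d), 16.3 kcal/mol at ωB97X-D/6-311+G(d,p), 16.2 kcal/mol at ωB97X-D/def2-TZVP and 14.1 kcal/mol at B3LYP-D3(BJ)/def2-TZVP.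

Where does the step end? Past the saddle point comes a reaction energy of -14.9 kcal/mol in enthalpy between the minima at the two ends of the path at B3LYP-D3(BJ)/def2-TZVP//B3LYP-D3(BJ)/def2-SVP in the gas phase.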